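The step under discussion is `C[C:2](=[CH2:5])[CH-:6][N+:3](c1ccccc1Cl)=[CH2:1]>>C[C:2]1=[CH:6][N:3](c2ccccc2Cl)[CH2:1][CH2:5]1`. As drawn, N3 carries the formal positive charge, a phenyl ring with chlorine on the carbon next to the point of attachment, and a double bond to C1, an unsubstituted methylene end. Its other neighbour, C6, carries the formal negative charge and one hydrogen. C6 is joined to C2, which bears a methyl group and a double bond to C5, the second unsubstituted methylene end. The two carbons that meet therefore bear no substituent, while the methyl group stands one atom away from C5 and the aryl ring one atom away from C1. The step drawn here, read from left to right, is a 1,5-electrocyclisation of a C-vinyl azomethine ylide. One bond forms, C1-C5, and none breaks. A five-membered ring closes, made up of C1, N3, C6, C2 and C5. In the drawing, C6-C2 rises to a double bond, while N3-C1 and C2-C5 each drop to a single bond, and both formal charges disappear. By bond order is meant the Wiberg bond order in the IAO basis, by charge the IAO charge, at B3LYP-D3(BJ)/def2-SVP. How close are C1 and C5 at the transition state, and how far has their new bond come? What has happened by then to the three bonds of the chain? Does the charge on either methylene end shift on the way there?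

The calculation has C1-C5 at 2.53 Å at the transition state, beside C1-C5 at 1.55 Å at the product end of the path. The new bond shows a C1-C5 bond order of 0.41 at the transition state, and C1-C5 has made 30% of its change in bond order. Along the chain, the same structure has a C6-C2 bond order of 1.45, an N3-C1 bond order of 1.28 and a C2-C5 bond order of 1.45. On the two methylene ends, the starting structure carries -0.33 e on C1 at the reactant end of the path and -0.36 e on C5. The corresponding values on the way up are -0.26 e on C1 at the transition state and -0.36 e on C5. Where does this structure lie between the two ends of the path? The saddle point is early, and the path runs in one stage.

How high is the climb, and where does the step end? Energies are given in electronic energy at ωB97M-V/def2-TZVP//B3LYP-D3(BJ)/def2-SVP in the gas phase, unless something else is named, and a barrier is counted from the reactant at its lowest located minimum. The calculation gives an 8.8 kcal/mol barrier above the reactant at its lowest located minimum, in electronic energy at ωB97M-V/def2-TZVP//B3LYP-D3(BJ)/def2-SVP in the gas phase. For the closure of the ring, it finds a reaction energy between the reactant and the product, each at its lowest located minimum, in electronic energy at ωB97M-V/def2-TZVP//B3LYP-D3(BJ)/def2-SVP in the gas phase that comes to -48.4 kcal/mol.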